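`C[C@@:3](c1ccc(Cl)cc1)([CH2:6][CH:9]=[CH2:1])[CH:4]=[CH2:2]`

The step starts from a quaternary carbon, C3, which bears a methyl group, a chlorophenyl ring, a vinyl group made of C4 and C2, and an allyl arm made of C6, C9 and C1: `C[C@@:3](c1ccc(Cl)cc1)([CH2:6][CH:9]=[CH2:1])[CH:4]=[CH2:2]>>C/[C:3](c1ccc(Cl)cc1)=[CH:4]\[CH2:2][CH2:1][CH:9]=[CH2:6]`. In the drawn product, C3 keeps the methyl group and the ring and is doubly bonded to C4. As drawn, from left to right, this step is a Cope rearrangement. The bond C1-C2 forms and C6-C3 breaks. C3-C4 rises to a double bond, C9-C6 rises to a double bond, C1-C9 drops to a single bond and C4-C2 drops to a single bond. At the saddle point the reacting atoms form a ring of six atoms, in the chair form.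

The reactant holds two terminal alkenes. The product holds one terminal alkene and one trisubstituted alkene conjugated with the chlorophenyl ring. The forecaster reasoned that this trade should make the step clearly exothermic. Giving up the quaternary centre should add to that gain. The forecaster argued that the aryl ring and the methyl group should stabilise radical-like character at C3. It reasoned that the C6-C3 bond should loosen easily at the quaternary centre. The developing aryl-conjugated alkene should help further. These effects were expected to lower the barrier relative to the unsubstituted case.

Unless the sentence names something else, read every energy as electronic energy at ωB97M-V/def2-TZVP on geometries from B3LYP-D3(BJ)/def2-SVP in the gas phase and every barrier as measured from the reactant at its lowest located minimum. The calculation gives a barrier of 36.6 kcal/mol in electronic energy above the reactant at its lowest located minimum at ωB97M-V/def2-TZVP//B3LYP-D3(BJ)/def2-SVP in the gas phase. The blind forecast of 28.0 kcal/mol for the barrier in electronic energy above the reactant at its lowest located minimum at ωB97M-V/def2-TZVP//B3LYP-D3(BJ)/def2-SVP in the gas phase came out 8.6 kcal/mol too low.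

The count can also start elsewhere on the path, and that second starting point yields a barrier of 34.0 kcal/mol in electronic energy above the minimum at the reactant end of the path at ωB97M-V/def2-TZVP//B3LYP-D3(BJ)/def2-SVP in the gas phase.

The same geometries can then be taken through several levels. On the geometries optimised at B3LYP-D3(BJ)/def2-SVP, the saddle point's and those of the minima on both sides, the barrier in electronic energy above the reactant at its lowest located minimum in the gas phase comes to 28.7 kcal/mol at B3LYP-D3(BJ)/def2-SVP, 33.9 kcal/mol at M06-2X/6-31G(d), 36.8 kcal/mol at ωB97X-D/6-311+G(d,p), 36.5 kcal/mol at ωB97X-D/def2-TZVP and 36.6 kcal/mol at ωB97M-V/def2-TZVP. Each of these values can also be read as a shift. Going from B3LYP-D3(BJ)/def2-SVP to M06-2X/6-31G(d)//B3LYP-D3(BJ)/def2-SVP, in electronic energy in the gas phase, raises the barrier, counted from the reactant at its lowest located minimum, by 5.2 kcal/mol. In the same way, going from B3LYP-D3(BJ)/def2-SVP to ωB97X-D/6-311+G(d,p)//B3LYP-D3(BJ)/def2-SVP, in electronic energy in the gas phase, raises the barrier, counted from the reactant at its lowest located minimum, by 8.1 kcal/mol. Likewise, going from B3LYP-D3(BJ)/def2-SVP to ωB97X-D/def2-TZVP//B3LYP-D3(BJ)/def2-SVP, in electronic energy in the gas phase, raises the barrier, counted from the reactant at its lowest located minimum, by 7.8 kcal/mol.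

The step leads on to the product. The path closes with a reaction energy that comes to -5.8 kcal/mol in electronic energy between the minima at the two ends of the path at ωB97M-V/def2-TZVP//B3LYP-D3(BJ)/def2-SVP in the gas phase. The geometry's own method yields a reaction energy that comes to -8.5 kcal/mol in electronic energy between the minima at the two ends of the path at B3LYP-D3(BJ)/def2-SVP in the gas phase. The step also has a reaction energy that comes to -3.3 kcal/mol in electronic energy between the reactant and the product, each at its lowest located minimum at ωB97M-V/def2-TZVP//B3LYP-D3(BJ)/def2-SVP in the gas phase. The blind forecast of -13.0 kcal/mol for the reaction energy in electronic energy between the reactant and the product, each at its lowest located minimum at ωB97M-V/def2-TZVP//B3LYP-D3(BJ)/def2-SVP in the gas phase came out 9.7 kcal/mol too low.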